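One bond has to be made and one broken in `C[Si](C)(C)[O:7][C:1][CH3:2]>>C[Si](C)(C)[O:7][CH:1]=[CH2:2]`: H2-C1 forms and H2-C2 breaks. The step drawn here, read from left to right, is a 1,2-shift of hydrogen in a singlet carbene.

In the reactant `[CH3:2][C:1][O:7][Si](C)(C)C`, C1 is the carbene carbon. It is drawn with two neighbours, C2 and O7, and it carries no hydrogen of its own. C2 is a methyl carbon, joined to C1 by a single bond and bearing three hydrogens, one of which is the named H2. The other two hydrogens stay on C2 through the step. C1 and C2 are directly bonded, and H2 passes from the one carbon to the other. O7 bridges C1 and a silicon atom, and that silicon carries three methyl groups, which makes the whole substituent on C1 a trimethylsilyloxy group. The silicon and its three methyl groups take no part in the bond changes as drawn, and the link between O7 and silicon stays in place. C1-O7 is drawn as a single bond on both sides of the arrow.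

The product `[CH2:2]=[CH:1][O:7][Si](C)(C)C` is a trimethylsilyl enol ether. New in it are the H2-C1 bond and the double bond between the two carbons: C2-C1 rises to a double bond. C1 now bears the former H2, C2 and O7, and C2 is a methylene end with two hydrogens.

Both barriers are electronic energies in the gas phase, counted from the reactant at its lowest located minimum, on geometries from B3LYP-D3(BJ)/def2-SVP. From B3LYP/def2-SVP to B3LYP-D3(BJ)/def2-SVP this step's barrier goes from 21.8 kcal/mol to 21.9 kcal/mol: by +0.1 kcal/mol. The class's own record, 117 steps computed alike: a median move of +0.3 kcal/mol, eight of ten from 0.0 kcal/mol to +1.3 kcal/mol: this step lies inside that span. A small median move, +0.3 kcal/mol: what counts on a next step of this class computed alike is the allowance, 1.0 kcal/mol around the barrier at B3LYP/def2-SVP with the median added: it held in eight of ten or more of these steps. This step's own sum, 22.1 kcal/mol, misses its barrier at B3LYP-D3(BJ)/def2-SVP by 0.2 kcal/mol: within the allowance; taken as it is, the barrier at B3LYP/def2-SVP misses that at B3LYP-D3(BJ)/def2-SVP by 0.1 kcal/mol; this step is itself among the 117 steps counted.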